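Four bonds have to be made, broken or changed in `[O:2]=[CH2:7].NO[NH:6][CH3:4]>>NO[NH:6][CH2:7][O:2][CH3:4]`: C7-N6, C4-O2, C4-N6 and C7-O2. Sorted by what happens to the bonds, this step stands with steps that start from two molecules, from a public data set, recomputed at one level, in which likewise a carbon-nitrogen bond forms, a carbon-oxygen bond forms, a carbon-nitrogen bond breaks and a carbon-oxygen double bond becomes a single bond. In the steps of one class the same bonds change and the same ones share an atom; the members have at most 10 non-hydrogen atoms.

What are the two molecules? The first is formaldehyde, `[CH2:7]=[O:2]`: carbon C7 carries two hydrogens and a double bond to oxygen O2. The second, `[CH3:4][NH:6]ON`, is an open chain of four heavy atoms. Its methyl carbon C4 carries three hydrogens and is bonded to nitrogen N6. Besides C4, N6 bears one hydrogen and an unlabelled oxygen, and that oxygen carries a terminal amino group. Both molecules are drawn neutral, with no formal charge on any atom.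

What happens at the labelled atoms? C7-N6 forms between the nitrogen of the second molecule and the carbon of formaldehyde. C4-N6 breaks and C4-O2 forms: the methyl carbon changes its partner from nitrogen to oxygen. C7-O2 drops to a single bond. At the saddle point the reacting atoms form a ring of four atoms, N6, C7, O2 and C4 in that order.

What is new in the product? In `[CH3:4][O:2][CH2:7][NH:6]ON`, an open chain, C7 bears N6 and O2 beside its two hydrogens, O2 bears the methyl carbon C4, and N6 bears C7 in place of that methyl carbon.

Measured from the separated molecules, the two barriers share one level, B3LYP-D3(BJ)/def2-SVP, which also gave geometries and harmonic frequencies; each gas counts as ideal, 1 atm, 298.15 K; in this class two molecules meet at the saddle point. A Gibbs free energy of activation adds to the electronic barrier the changes in zero-point energy, thermal enthalpy and, times minus the temperature, entropy. The electronic barrier of this step, 57.1 kcal/mol, becomes 69.3 kcal/mol in free energy: the correction amounts to +12.2 kcal/mol. Two molecules become one unit at the saddle point, so free motion turns into vibration: the entropy term alone comes to +11.6 kcal/mol. +14.0 kcal/mol is the median correction over 120 of the class's steps, and +11.8 kcal/mol to +15.4 kcal/mol holds four in five of them; the step told here lies inside that range. Adding 14.0 kcal/mol to the electronic barrier of each of these steps gave the one in free energy to within 2.2 kcal/mol in at least four cases in five: the margin to keep. 57.1 kcal/mol plus 14.0 kcal/mol makes 71.1 kcal/mol; computed: 69.3 kcal/mol; the gap, 1.8 kcal/mol, lies inside the margin.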